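`C[Si](C)(C)[c:4]1[cH:7][cH:5]oc(=O)[cH:8]1.FC(F)[C:6]#[CH:3]>>C[Si](C)(C)[C:4]1=[CH:7][C@H:5]2OC(=O)[C@@H:8]1[CH:3]=[C:6]2C(F)F`

`C[Si](C)(C)[c:4]1[cH:7][cH:5]oc(=O)[cH:8]1.Br[C:6]#[CH:3]>>C[Si](C)(C)[C:4]1=[CH:7][C@@H:5]2OC(=O)[C@H:8]1[CH:3]=[C:6]2Br`

As drawn, from left to right, either reaction is a Diels-Alder reaction of a 2-pyrone with an alkyne.

Same in both: the pyrone, a six-membered ring of C4, C7, C5, C8, the ring oxygen and the carbonyl carbon, with a trimethylsilyl group on C4. Going round the ring, C5 is bonded to the ring oxygen, C8 to the carbonyl carbon, and C4 and C7 lie between them. Same too: the alkyne end C3, which carries one hydrogen. Two bonds form, C8-C3 and C5-C6, in both the difluoromethyl member and the bromo member, and as drawn no bond breaks. On the pyrone side, C4-C7 rises to a double bond, while C8-C4 and C7-C5 each drop to a single bond. C3-C6 goes from triple to double. The one change sits on C6: the difluoromethyl member has a difluoromethyl group there, the bromo member a bromine atom. C6 is an atom that gains a bond, so the changed group stands directly on a reacting atom. Products: bicyclic in each member, with C5 and C8 as bridgeheads joined by three two-atom bridges: C7 and C4 with their double bond, C6 and C3 with theirs, and the ring oxygen with the carbonyl carbon, so the ester stays in the product.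

The geometries come from B3LYP-D3(BJ)/def2-SVP for both kinds of energy, the harmonic frequencies from the same level; the zero of both barriers is the separated molecules; two barriers that lie 1.0 kcal/mol or less apart count as too close to call; the level and the medium stay the same throughout: B3LYP-D3(BJ)/def2-SVP, in the gas phase; zero-point-corrected means that the zero-point energy of the harmonic vibrations is added to the electronic energy.

In electronic energy one finds a barrier of 14.3 kcal/mol for the difluoromethyl member and of 17.4 kcal/mol for the bromo member: the two lie 3.1 kcal/mol apart, and the difluoromethyl member has the lower barrier.

The difluoromethyl member comes to a barrier of 15.1 kcal/mol in the zero-point-corrected energy, the bromo member to one of 18.0 kcal/mol, a gap of 2.9 kcal/mol with the difluoromethyl member as the lower.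

The difluoromethyl member's barrier moves by +0.8 kcal/mol from electronic energy to the zero-point-corrected energy, the bromo member's by +0.6 kcal/mol; the gap, the bromo member's barrier less the difluoromethyl member's, goes from +3.1 kcal/mol to +2.9 kcal/mol: a move of 0.2 kcal/mol.

For the 533 pairs counted in this class, which 315 reactions make up, the same change of the kind of energy moves a barrier by 0.7 kcal/mol in the median and a pair's gap by 0.2 kcal/mol, sizes without sign; eight of ten gaps move by 0.3 kcal/mol or less; where the gap is called in electronic energy, in 344 pairs, the order holds in the zero-point-corrected energy in 336, turns in none and is too close to call in 8; this pair is among those counted.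

Where a further pair of the class comes in, carry the gap over from electronic energy to the zero-point-corrected energy unchanged and allow 0.3 kcal/mol, which covers eight cases of ten; a single barrier is another matter: its median move, 0.7 kcal/mol, is at least twice the gap's, 0.2 kcal/mol; these numbers leave aside how near the harmonic treatment comes to the truth.

Worked on this pair: a move of 0.2 kcal/mol, within the 0.3 kcal/mol that eight of ten keep; the pair's order holds: the difluoromethyl member has the lower barrier in electronic energy and in the zero-point-corrected energy.

How often such an estimate holds was counted on some computed cases of the class; for further cases it may hold less often.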